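Every bond on the board stays in place on both sides of this step, and start and end share one drawing: `Cc1c[cH:7][c:2](-[c:4]2[n:3]3[cH:1]c(Cc4nc5nc(Cl)ccc5[nH]4)nc3cc[cH:8]2)[c:9]([Cl:10])c1`. No bond forms or breaks: this is a rotation about the bond between two aromatic rings, through the flat form. The moving part is C4-C2. C4 belongs to the six-membered ring of a fused pair of rings, and C2 belongs to a benzene ring with a methyl group opposite it. Both geometries and energies were computed with a neural network potential, OrbMol v2. Around C4-C2, C8 bears a hydrogen, N3 belongs to a fused ring, C7 bears a hydrogen and C9 bears a chlorine. On the fused side, we mark H1, which sits on the carbon of the five-membered ring bonded to N3. The neighbouring carbon of that ring carries a methylene bridge, and the bridge leads to a second fused pair: a five-membered ring with a nitrogen-hydrogen group, joined to a six-membered ring that holds a ring nitrogen and a chlorine. We keep that arm at the edge of our sketch and draw the two rings around C4-C2 in the middle.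

The drawing leaves several things open. Which edge passes which as the rings go through the plane? How far apart do the ring planes stand at each end, and how far do they come together at the top? Which contacts tighten there? Do the bond and the angle at C2 give way? What does the passage cost, and does either end sit lower?

We take the edges first. In the flat form N3 lines up with C7, and C8 with C9. At the saddle point the dihedral angle N3-C4-C2-C9 comes to 172°. Now we walk through the three points. The twist of one ring against the other reads 6° in the transition state, against about 70° before the turn and about 70° after the turn. We read the contacts next, one edge at a time. At the saddle point, where N3 meets C7, H1···H7 is down to 1.61 Å. Where C8 passes C9, H8···Cl10 closes to 2.21 Å in the transition structure. Then we look at the frame around C2. C4-C2 is 1.48 Å before the turn, 1.50 Å at the transition state and 1.48 Å after the turn. The angle C4-C2-C9 moves from 122° before the turn to 126° in the transition structure and to 122° after the turn. The potential imitates ωB97M-V/def2-TZVPD. We now open the energy column on the board. Numbers mean gas-phase electronic energy, measured from the starting minimum. The passage costs a barrier of 19.9 kcal/mol. The barrier rests on a single initial conformer. End minus start is 0.2 kcal/mol, too little to call one the lower. Our board holds this one pairing of edges. The passage with N3 facing C9 was not computed.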